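`C/[N:5]=[N+:3](\C)[N-:6]c1cccc(F)c1.C[C:1]#[CH:7]>>C[N:5]1[N:3](C)[N:6](c2cccc(F)c2)[CH:7]=[C:1]1C`

`C/[N:5]=[N+:3](\C)[N-:6]c1ccccc1.C[C:1]#[CH:7]>>C[N:5]1[N:3](C)[N:6](c2ccccc2)[CH:7]=[C:1]1C`

Taken from left to right as drawn, the one reaction is a 1,3-dipolar cycloaddition of an azimine to an alkyne and so is the other.

The single change between the two structures is one atom: the 3-fluorophenyl member carries a fluorine on its aryl ring where the phenyl member carries a hydrogen. On the left-hand side of each reaction stand two molecules. One is the azimine, a chain of three nitrogens, N5, N3 and N6. N5 bears a methyl group and is double-bonded to N3; N3 bears a methyl group and the positive charge; N6 bears the negative charge and the aryl ring. The other molecule is propyne, whose triple bond joins C1, the carbon with the methyl group, to C7, the carbon with the hydrogen. On the right-hand side of each reaction stands one molecule with a five-membered ring. Its ring atoms run N5, N3, N6, C7, C1 and back to N5. Two bonds form, the same two in both reactions: N5-C1 and N6-C7. N5-N3 drops to a single bond. C1-C7 is triple on the left-hand side and double on the right-hand side. The two formal charges are gone from the right-hand side. The changed group sits on N6 on both sides of each reaction, directly on an atom whose bonds change. Its fluorine lies further off, two ring carbons along from the carbon attached to N6.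

Right-hand side less left-hand side, taken between the separate, relaxed molecules of the two sides: that is either member's reaction energy; the same structures, those optimised in the gas phase, are used in both media; the reaction energies compared are electronic ones, from the single level B3LYP-D3(BJ)/def2-SVP; which member has the lower, that is the more negative, reaction energy is said only for differences above 1.0 kcal/mol. The reaction energies in the gas phase are -55.4 kcal/mol (the 3-fluorophenyl member) and -65.6 kcal/mol (the phenyl member), so that the phenyl member lies 10.2 kcal/mol lower. The 3-fluorophenyl member's reaction energy in a conductor-like polarizable continuum model of toluene amounts to -52.7 kcal/mol, the phenyl member's to -61.0 kcal/mol; the phenyl member's reaction energy is the lower of the two, by 8.3 kcal/mol. Run the phenyl member's reaction forwards and the 3-fluorophenyl member's backwards, on paper: the energy of that exchange is the phenyl member's reaction energy less the 3-fluorophenyl member's. The 3-fluorophenyl member's reaction energy shifts by +2.7 kcal/mol between the gas phase and the conductor-like model of toluene; the phenyl member's shifts by +4.6 kcal/mol; the difference was -10.2 kcal/mol and becomes -8.3 kcal/mol: a change of 1.9 kcal/mol. From 377 reactions of this class 570 pairs were formed and counted: by size, reaction energies shift by 3.7 kcal/mol in the median and differences change by 0.8 kcal/mol; eight in ten differences change by no more than 1.7 kcal/mol; of 447 pairs with a lower member in the gas phase, that member is still the lower in the conductor-like model of toluene in 423, the other one in none, and the call is too close in 24; this pair is part of that count. Given a further pair from this class, no correction is applied: the difference in the gas phase is taken over in the conductor-like model of toluene, and eight times out of ten that misses by 1.7 kcal/mol or less; the ranking is kept in 423 of 447 ranked pairs; for a single reaction energy the median shift is 3.7 kcal/mol, two times the difference's 0.8 kcal/mol or more; whether the continuum model is right in itself, these counts do not say. For this pair the rule is off by 1.9 kcal/mol, a miss outside the 1.7 kcal/mol that covers eight pairs in ten; in the gas phase as in the conductor-like model of toluene, the lower reaction energy belongs to the phenyl member.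

How often such an estimate holds was counted on some computed cases of the class; for further cases it may hold less often.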